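`O=C[C:1]([CH:5]=[CH2:4])=[CH2:9].C/[N:7]=[CH:8]/C1OCCO1`

What can be read off the drawings before any number is admitted? The diene `O=C[C:1]([CH:5]=[CH2:4])=[CH2:9]` carries a formyl group on C1, and C1 is bonded to both C5 and C9. Its partner is an imine with a methyl group on N7: `C/[N:7]=[CH:8]/C1OCCO1` in the 1,3-dioxolan-2-yl member, `C/[N:7]=[CH:8]/C1CC1` in the cyclopropyl member. The reaction as drawn for the 1,3-dioxolan-2-yl member is `O=C[C:1]([CH:5]=[CH2:4])=[CH2:9].C/[N:7]=[CH:8]/C1OCCO1>>C[N:7]1[CH2:4][CH:5]=[C:1](C=O)[CH2:9][C@H:8]1C1OCCO1`. Two bonds form, C9-C8 and C4-N7, and a six-membered ring closes. The one group that differs sits on C8, directly on an atom of a forming bond, and N7, the atom of the other forming bond, is the neighbour of C8.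

What should that group do? The forecaster reasoned that the formyl group would draw density out of the diene. It expected positive character to develop on C8 and N7 as the bonds form. It thought a cyclopropyl group would stabilise that deficiency at C8. The forecaster argued that the two oxygens of the 1,3-dioxolan-2-yl group would pull density from C8 and would penalise the polarised transition state. The forecaster concluded that the cyclopropyl member would have the lower barrier, and it guessed a figure for the gap.

Unless something else is named, an energy here is an electronic energy at ωB97M-V/def2-TZVP on geometries from B3LYP-D3(BJ)/def2-SVP in the gas phase and a barrier is counted from the separated molecules. The blind forecast that the cyclopropyl member would have the lower barrier does not hold: the barrier in electronic energy above the separated molecules at ωB97M-V/def2-TZVP//B3LYP-D3(BJ)/def2-SVP in the gas phase for the 1,3-dioxolan-2-yl member, 18.9 kcal/mol, is lower than that for the cyclopropyl member, 22.1 kcal/mol. On the size of the gap, the blind forecast of 2.5 kcal/mol for the gap by which the cyclopropyl member would lie below the other, both barriers taken in electronic energy above the separated molecules at ωB97M-V/def2-TZVP//B3LYP-D3(BJ)/def2-SVP in the gas phase, came out 5.7 kcal/mol too large. Stated from one member to the other, the barrier in electronic energy above the separated molecules at ωB97M-V/def2-TZVP//B3LYP-D3(BJ)/def2-SVP in the gas phase of the cyclopropyl member lies 3.2 kcal/mol above that of the 1,3-dioxolan-2-yl member.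

Two barriers alone leave open what each transition state looks like. Bond orders are Wiberg bond orders in the IAO basis, at B3LYP-D3(BJ)/def2-SVP. Take the bond on the changed atom: how far has C9-C8 come in each member? The share of its change in bond order that C9-C8 has made at the transition state of the 1,3-dioxolan-2-yl member, 34%, is larger than that at the transition state of the cyclopropyl member, 23%. Can the partner bond be left unchecked, with its nitrogen standing next to the changed atom? How far has C4-N7 come? The share of its change in bond order that C4-N7 has made at the transition state of the cyclopropyl member, 51%, is larger than that at the transition state of the 1,3-dioxolan-2-yl member, 37%. What of the two forming bonds taken as a pair? The mean share of their change in bond order that the two forming bonds have made at the transition state of the 1,3-dioxolan-2-yl member, 35%, and that at the transition state of the cyclopropyl member, 37%, are about the same.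

That leaves the balance inside each member. At the transition state of the 1,3-dioxolan-2-yl member, C4-N7 and C9-C8 are about equally far along; at the transition state of the cyclopropyl member, C4-N7 is further along than C9-C8. How evenly do the two bonds change, put as one figure? The synchronicity at the transition state of the 1,3-dioxolan-2-yl member, 0.95, is larger than that at the transition state of the cyclopropyl member, 0.63. And where on the path do these saddle points stand? The transition state is early in both members. Where does the step end? The reaction energy in electronic energy between the separate, relaxed molecules of the two sides at ωB97M-V/def2-TZVP//B3LYP-D3(BJ)/def2-SVP in the gas phase for the cyclopropyl member, -37.4 kcal/mol, is higher than that for the 1,3-dioxolan-2-yl member, -39.9 kcal/mol. One further pair of barriers belongs here: the barrier in electronic energy above the separated molecules at B3LYP-D3(BJ)/def2-SVP in the gas phase for the 1,3-dioxolan-2-yl member, 10.8 kcal/mol, is lower than that for the cyclopropyl member, 16.4 kcal/mol.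

And the share made by C4-N7 at the transition state: does it go along with the barrier in this pair?

In this pair the lower barrier in electronic energy above the separated molecules at ωB97M-V/def2-TZVP//B3LYP-D3(BJ)/def2-SVP in the gas phase goes with the smaller share of its change in bond order that C4-N7 has made at the transition state.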